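`C/[N:3]=[CH:1]/[C:4](C)=[CH:6]\[O:9][SiH:2](C)C>>C[N:3](/[CH:1]=[C:4](/C)[CH:6]=[O:9])[SiH:2](C)C`

`C/[N:3]=[CH:1]/[C:4](C(F)(F)F)=[CH:6]\[O:9][SiH:2](C)C>>C[N:3](/[CH:1]=[C:4](/C(F)(F)F)[CH:6]=[O:9])[SiH:2](C)C`

As drawn, from left to right, either reaction is a 1,5-shift of a silyl group from oxygen to nitrogen. The methyl member and the trifluoromethyl member share a chain of five atoms, N3, C1, C4, C6 and O9, with a silyl group on O9; its silicon atom, Si2, bears one hydrogen and two methyl groups. N3 carries a methyl group and is doubly bonded to C1, which makes that end of the chain an imine. C1 is singly bonded to C4, C4 is doubly bonded to C6, and C6 is singly bonded to O9, which makes the other end a silyl enol ether. In each member, the new bond N3-Si2 forms and O9-Si2 breaks. Along the chain, C1-C4 rises to a double bond, as does C6-O9; N3-C1 drops to a single bond, as does C4-C6. The one group that is changed stands on C4: a methyl group in the methyl member, a trifluoromethyl group in the trifluoromethyl member. C4 is the middle atom of the chain and neither gains nor loses a neighbour; C1 lies between it and N3, and C6 lies between it and O9. Each product is a silyl enamine: N3 carries the methyl group and the silyl group, and C4 carries an aldehyde group, made up of C6 and O9, beside the group that varies.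

The two barriers have the same kind of zero: the reactant at its lowest located minimum; every barrier below is an electronic energy at B3LYP-D3(BJ)/def2-SVP; gaps of 1.0 kcal/mol or less are left uncalled; no structure is optimised anew in the solvent model: the geometries are the gas-phase ones. The methyl member's barrier stands at 4.8 kcal/mol and the trifluoromethyl member's at 3.8 kcal/mol in the gas phase; at 1.0 kcal/mol apart the two are too close to call. The barriers in a conductor-like polarizable continuum model of acetonitrile are 5.4 kcal/mol for the methyl member and 2.2 kcal/mol for the trifluoromethyl member; the trifluoromethyl member's is the lower by 3.2 kcal/mol. Set against the gas phase, the conductor-like model of acetonitrile moves the methyl member's barrier by +0.6 kcal/mol and the trifluoromethyl member's by -1.6 kcal/mol; taken as the trifluoromethyl member's barrier less the methyl member's, the gap is -1.0 kcal/mol in the gas phase and -3.2 kcal/mol in the conductor-like model of acetonitrile, a move of 2.2 kcal/mol. Taking the counted pairs of the class together, 64 pairs of 57 reactions, the median size of a barrier's move is 1.1 kcal/mol, that of a gap's move 1.6 kcal/mol; 2.4 kcal/mol or less is the move of eight gaps in ten; taken over the 38 pairs whose gap is called in the gas phase: the same order in the conductor-like model of acetonitrile in 30, the other order in none, too close to call in 8; this pair is among those counted. If a further pair of this class is in question, carry the gap over from the gas phase to the conductor-like model of acetonitrile unchanged and allow 2.4 kcal/mol, which covers eight cases of ten; a barrier by itself moves by 1.1 kcal/mol in the median, no further than a gap (1.6 kcal/mol); what is counted is what the change of medium does to a pair's gap, not the error of the continuum model. Worked on this pair: a move of 2.2 kcal/mol, within the allowance of 2.4 kcal/mol; and an order that cannot be called in the gas phase is called in the conductor-like model of acetonitrile: the lower barrier is the trifluoromethyl member's.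

How often such an estimate holds was counted on some computed cases of the class; for further cases it may hold less often.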